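What stands next to the reacting atoms in `CC(C)(C)[C@H]1[C@H]([N+](=O)[O-])[C@@H:4]2[CH:2]=[N:1][C@H:3]1[N:9]=[N:5]2>>CC(C)(C)[C@H]1[C@H]([N+](=O)[O-])[CH:4]=[CH:2][N:1]=[CH:3]1.[N:5]#[N:9]`? The bridgehead carbon C4 is bonded to N5, to C2 of the imine and to the ring carbon that bears the nitro group. The other bridgehead, C3, is bonded to N9, to N1 of the imine and to the ring carbon that bears the tert-butyl group. N5 and N9 are joined by a double bond, and that bridge spans C3 and C4. What has to go? C4-N5 breaks, N9-C3 breaks, and dinitrogen leaves, while N1-C2 drops to a single bond, N1-C3 and C2-C4 rise to double bonds, and N5-N9 becomes a triple bond. The step drawn here, read from left to right, is a retro-Diels-Alder loss of dinitrogen from the bicyclic adduct of an azine and an alkene.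

How much energy should that release? The forecaster reasoned that the triple bond of dinitrogen would form from a double bond at the cost of two carbon-nitrogen single bonds. The remaining ring should gain conjugation between a new carbon-carbon double bond and the imine. The step should therefore release energy. And what should the climb cost? The forecaster reasoned that the imine bridge would stabilise the transition state by accepting the developing conjugation. It expected the nitro and tert-butyl groups on the non-reacting bridge to have only a small influence.

How high is the climb, and from where is it counted? Here the level is ωB97M-V/def2-TZVP//B3LYP-D3(BJ)/def2-SVP in the gas phase, energies are told in electronic energy and a barrier is measured from the reactant at its lowest located minimum, save where something else is named. The calculation gives a barrier that comes to 10.7 kcal/mol in electronic energy above the reactant at its lowest located minimum at ωB97M-V/def2-TZVP//B3LYP-D3(BJ)/def2-SVP in the gas phase. The blind forecast of 32.0 kcal/mol for the barrier in electronic energy above the reactant at its lowest located minimum at ωB97M-V/def2-TZVP//B3LYP-D3(BJ)/def2-SVP in the gas phase lies 21.3 kcal/mol over the calculated value.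

Does the count shift if it starts from the minimum at the reactant end of the path? That zero carries a barrier that comes to 10.7 kcal/mol in electronic energy above the minimum at the reactant end of the path at ωB97M-V/def2-TZVP//B3LYP-D3(BJ)/def2-SVP in the gas phase.

Does the number depend on the method? With the saddle point and the minima on both sides kept as optimised at B3LYP-D3(BJ)/def2-SVP, the barrier in electronic energy above the reactant at its lowest located minimum in the gas phase comes to 7.4 kcal/mol at B3LYP-D3(BJ)/def2-SVP, 7.0 kcal/mol at B3LYP/6-31G(d), 9.2 kcal/mol at M06-2X/def2-TZVP, 11.0 kcal/mol at PBE0-D3(BJ)/def2-SVP and 10.7 kcal/mol at ωB97M-V/def2-TZVP. How far does each swap move it? In electronic energy in the gas phase, the change from B3LYP-D3(BJ)/def2-SVP to B3LYP/6-31G(d)//B3LYP-D3(BJ)/def2-SVP moves the barrier, counted from the reactant at its lowest located minimum, by 0.4 kcal/mol: the two values count as about the same. Next, in electronic energy in the gas phase, the change from B3LYP-D3(BJ)/def2-SVP to M06-2X/def2-TZVP//B3LYP-D3(BJ)/def2-SVP raises the barrier, counted from the reactant at its lowest located minimum, by 1.8 kcal/mol. Then, in electronic energy in the gas phase, the change from B3LYP-D3(BJ)/def2-SVP to PBE0-D3(BJ)/def2-SVP//B3LYP-D3(BJ)/def2-SVP raises the barrier, counted from the reactant at its lowest located minimum, by 3.6 kcal/mol.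

What does a surrounding continuum do? Going from the gas phase to a conductor-like polarizable continuum model of acetonitrile at B3LYP-D3(BJ)/def2-SVP, in electronic energy, raises the barrier, counted from the reactant at its lowest located minimum, by 1.8 kcal/mol. With the other model, going from the gas phase to the SMD (solvation model based on density) continuum model of acetonitrile at B3LYP-D3(BJ)/def2-SVP, in electronic energy, raises the barrier, counted from the reactant at its lowest located minimum, by 2.3 kcal/mol.

Where does the step lead? The path has a -35.7 kcal/mol reaction energy in electronic energy between the minima at the two ends of the path at ωB97M-V/def2-TZVP//B3LYP-D3(BJ)/def2-SVP in the gas phase. Its ends also have a -33.6 kcal/mol reaction energy in electronic energy between the minima at the two ends of the path at B3LYP-D3(BJ)/def2-SVP in the gas phase. The separate molecules have a -34.0 kcal/mol reaction energy in electronic energy between the separate, relaxed molecules of the two sides at ωB97M-V/def2-TZVP//B3LYP-D3(BJ)/def2-SVP in the gas phase. The blind forecast of -45.0 kcal/mol for the reaction energy in electronic energy between the separate, relaxed molecules of the two sides at ωB97M-V/def2-TZVP//B3LYP-D3(BJ)/def2-SVP in the gas phase lies 11.0 kcal/mol under the calculated value.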